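`CC(C)O/[CH:5]=[CH:1]\[CH2:4][O:8][C:9]#[N:7]>>CC(C)O[C@@H:5]([CH:1]=[CH2:4])[N:7]=[C:9]=[O:8]`

`Clc1ccccc1/[CH:5]=[CH:1]\[CH2:4][O:8][C:9]#[N:7]>>Clc1ccccc1[C@H:5]([N:7]=[C:9]=[O:8])[CH:1]=[CH2:4]`

The two reactions shown share their class: either one, taken from left to right as drawn, is a [3,3]-sigmatropic rearrangement of an allylic cyanate or thiocyanate to an isocyanate or isothiocyanate.

The single change between the two structures is the group on C5: the isopropoxy member has an isopropoxy group there, bound through its oxygen, and the 2-chlorophenyl member has a 2-chlorophenyl ring, bound through a ring carbon. On the left-hand side of each reaction stands the allylic cyanate, a three-carbon chain C5, C1, C4 with the cyanate group O8, C9, N7 on C4. On the right-hand side stands the isocyanate, in which N7 holds the chain at C5 and C4 is the methylene end of a vinyl group. The bond changes are the same in both reactions. N7-C5 is a new bond on the right-hand side, and O8-C4 is gone. C4-C1 is single on the left-hand side and double on the right-hand side; C1-C5 is double on the left-hand side and single on the right-hand side. C9-O8 is single on the left-hand side and double on the right-hand side, and N7-C9 is triple on the left-hand side and double on the right-hand side. The changed group sits directly on an atom whose bonds change, on both sides: on the left-hand side on C5 of the double bond to C1, on the right-hand side on C5 beside the new bond to N7.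

A difference of 1.0 kcal/mol or less is too close to call; above that, the lower reaction energy is the more negative or less positive one; both reaction energies are defined alike: the difference between the reactant and the product, each at its lowest located minimum, with the left-hand side subtracted; the same structures, those optimised in the gas phase, are used in both media; what is compared throughout is the electronic reaction energy at B3LYP-D3(BJ)/def2-SVP.

In the gas phase the isopropoxy member shows a reaction energy of -25.0 kcal/mol, the 2-chlorophenyl member one of -27.4 kcal/mol; the difference comes to 2.4 kcal/mol, and the lower value belongs to the 2-chlorophenyl member.

The isopropoxy member's reaction energy in a conductor-like polarizable continuum model of toluene amounts to -23.2 kcal/mol, the 2-chlorophenyl member's to -25.9 kcal/mol; the two differ by 2.7 kcal/mol, with the 2-chlorophenyl member the lower.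

Run the 2-chlorophenyl member's reaction forwards and the isopropoxy member's backwards, on paper: the energy of that exchange is the 2-chlorophenyl member's reaction energy less the isopropoxy member's.

The step from the gas phase to the conductor-like model of toluene changes the reaction energy of the isopropoxy member by +1.8 kcal/mol and that of the 2-chlorophenyl member by +1.5 kcal/mol; that takes the difference from -2.4 kcal/mol to -2.7 kcal/mol: a change of 0.3 kcal/mol.

Within the class (205 counted pairs from 147 reactions), signs aside, the median is 1.5 kcal/mol for a reaction energy's shift and 0.2 kcal/mol for a difference's change, and 0.5 kcal/mol bounds the change in eight pairs out of ten; a lower member can be named in the gas phase in 151 pairs: in the conductor-like model of toluene the same member is lower in 143, the other in none, and the call is too close in 8; this pair was itself counted.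

For one more pair from the class, take the difference in the conductor-like model of toluene to be its value in the gas phase: within 0.5 kcal/mol of that value eight times out of ten; of the 151 ranked pairs the ranking survives in 143; for a single reaction energy the median shift is 1.5 kcal/mol, two times the difference's 0.2 kcal/mol or more; whether the continuum model is right in itself, these counts do not say.

This pair: a change of 0.3 kcal/mol in the difference, within the 0.5 kcal/mol that covers eight pairs in ten; in the gas phase as in the conductor-like model of toluene, the lower reaction energy belongs to the 2-chlorophenyl member.

How often such an estimate holds was counted on some computed cases of the class; for further cases it may hold less often.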